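Which bonds have to be made and broken in `[CH3:1][OH:7].C/[N:8]=[CH:2]/CC(F)(F)F>>[CH2:1]=[O:7].C[NH:8][CH2:2]CC(F)(F)F`, and what are the molecules on each side?

The step drawn here, read from left to right, is an uncatalysed transfer of two hydrogens from an alcohol to an imine.

Two bonds have to be made, H1-C2 and H7-N8, and two have to be broken, H1-C1 and O7-H7. Let us take the drawing patiently, one side at a time, beginning on the left. The alcohol is methanol: its carbon, C1, carries three hydrogens, H1 among them, and its oxygen, O7, carries H7. Its partner is the imine. There N8 bears a methyl group and is double-bonded to C2, and C2 carries one hydrogen and a methylene group that ends in a trifluoromethyl group.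

Now the right side. H1 passes from C1 to C2, and H7 passes from O7 to N8. C1-O7 rises to a double bond, and the molecule that results is formaldehyde, with two hydrogens on C1 and none on O7. C2-N8 drops to a single bond, and the other molecule is an amine. Its nitrogen, N8, holds H7, the methyl group and C2. Its carbon C2 holds two hydrogens, the former H1 and the one it already had, beside the methylene group of the chain.

Only the level of the energy changes: the geometries are those of B3LYP-D3(BJ)/def2-SVP; electronic energies in the gas phase are used throughout; a reaction energy is the difference between the separate, relaxed molecules of the two sides.

This step's reaction energy is -2.7 kcal/mol at B3LYP-D3(BJ)/def2-SVP and -0.4 kcal/mol at ωB97M-V/def2-TZVP; that is a shift of +2.3 kcal/mol.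

Among the 168 steps counted for this class, shifts run from +0.2 kcal/mol to +2.8 kcal/mol in eight cases of ten, with a median of +1.7 kcal/mol; among those counted, this step lies inside that span.

As to a further step of the class, its reaction energy at B3LYP-D3(BJ)/def2-SVP plus 1.7 kcal/mol stands for the one at ωB97M-V/def2-TZVP, give or take 1.5 kcal/mol (how far the span above reaches from its median); that margin is on the change of level alone.

Applied to this step, the rule turns -2.7 kcal/mol into -1.0 kcal/mol (plus 1.7 kcal/mol); at ωB97M-V/def2-TZVP the calculation gives -0.4 kcal/mol; 0.6 kcal/mol apart, inside the margin.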